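Which groups sit at the reacting atoms? The reaction as drawn is `CCS[C:6]([N-:1][N+:2]#[C:4]C)=[O:7]>>CCS[c:6]1[n:1][n:2][c:4](C)[o:7]1`. In the reactant, `C[C:4]#[N+:2][N-:1][C:6](=[O:7])SCC`, a methyl group sits on C4, while C6 carries an ethylthio group through sulfur and O7 as its carbonyl oxygen.

The step drawn here, read from left to right, is a ring closure of an N-acyl nitrile imine to a 1,3,4-oxadiazole.

What is each molecule? The reactant is an open chain, with C4 triple-bonded to N2, N2 joined to N1, and N1 joined to C6. N2 bears the formal positive charge and N1 the formal negative charge. The product, `CCS[c:6]1[n:1][n:2][c:4](C)[o:7]1`, is a neutral five-membered ring. O7, C6, N1, N2 and C4 are its ring atoms.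

Which bonds change? C4-O7 is the new bond, and no bond breaks outright. Drawn with localised bonds, the product has C6-O7 as a single bond, N1-C6 as a double bond and C4-N2 as a double bond.

Reaction energies are differences between the reactant and the product, each at its lowest located minimum; both levels are run on one set of geometries, from B3LYP-D3(BJ)/def2-SVP; the comparison is of electronic energies in the gas phase.

For this step the calculation gives a reaction energy of -31.4 kcal/mol at M06-2X/def2-TZVP and of -34.6 kcal/mol at ωB97M-V/def2-TZVP; the shift is -3.2 kcal/mol.

In this class, with 134 steps counted, the shift has a median of -3.3 kcal/mol, eight of ten from -3.6 kcal/mol to -3.1 kcal/mol; this step is among those counted and lies inside that span.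

As to a further step of the class, its reaction energy at M06-2X/def2-TZVP less 3.3 kcal/mol stands for the one at ωB97M-V/def2-TZVP; the margin is 0.3 kcal/mol, as far as that span reaches from the median; it is the shift's spread that the margin measures: how near either level comes to the true value is another matter.

On this step: -31.4 kcal/mol less 3.3 kcal/mol gives -34.7 kcal/mol, against -34.6 kcal/mol at ωB97M-V/def2-TZVP; 0.1 kcal/mol apart, inside the margin.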